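`O=[C:9]1[CH2:6][C@H:1](c2ccc(C(F)(F)F)cc2)[O:2]1`

A para-trifluoromethylphenyl group and one hydrogen sit on C1; its ring neighbour C6 is a methylene carbon with two hydrogens; C9, next to C6, is a carbonyl carbon; and O2 is the ring oxygen, bonded to both C1 and C9. The reaction as drawn is `O=[C:9]1[CH2:6][C@H:1](c2ccc(C(F)(F)F)cc2)[O:2]1>>O=[C:9]=[CH2:6].FC(F)(F)c1ccc([CH:1]=[O:2])cc1`. As drawn, from left to right, this step is a [2+2] cycloreversion of a beta-lactone to a ketene and a carbonyl compound. The reactant, `O=[C:9]1[CH2:6][C@H:1](c2ccc(C(F)(F)F)cc2)[O:2]1`, is a cyclic ester with a four-membered ring. Its ring bonds are C6-C9, C6-C1, C1-O2 and O2-C9, all drawn single. Besides its two ring bonds, C9 carries an exocyclic oxygen through a double bond, and that bond stands unchanged on both sides of the arrow. C1 is a stereocentre, with the configuration given in the drawing. The benzene ring and the trifluoromethyl group at its para position take no part in the bond changes. The ring comes apart at two bonds that share no atom: C6-C1 breaks, and O2-C9 breaks. Each of the other two ring bonds remains and changes its drawn order. C6-C9 rises to a double bond, and C1-O2 rises to a double bond. Two separate molecules result. One is ketene, `[CH2:6]=[C:9]=O`, in which C9 now bears two double bonds, one to C6 and one to its oxygen, while C6 bears two hydrogens. The other is the aldehyde `[O:2]=[CH:1]c1ccc(C(F)(F)F)cc1`, in which C1 bears a double bond to O2, its hydrogen and the substituted benzene ring, and is no longer a stereocentre. Both barriers count from the reactant at its lowest located minimum, at B3LYP-D3(BJ)/def2-SVP in the gas phase, with geometries and harmonic frequencies of that level; in this class one molecule passes through the saddle point. The energy that vibrations keep at absolute zero, the zero-point energy, differs between starting point and saddle point: that difference is added. A correction of -2.8 kcal/mol leads from 46.9 kcal/mol in electronic energy to 44.1 kcal/mol with zero-point energy. 166 reactions counted for the class: a median correction of -3.0 kcal/mol, four in five between -3.5 kcal/mol and -2.6 kcal/mol. For a further reaction of the class: its electronic barrier less 3.0 kcal/mol, margin 0.5 kcal/mol: enough in at least four of five counted reactions. For this reaction the median correction gives 43.9 kcal/mol, the computed barrier 44.1 kcal/mol: a gap of 0.2 kcal/mol, inside the margin. With the geometries unchanged, a better level, ωB97M-V/def2-TZVP, gives this step an electronic barrier of 54.2 kcal/mol.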